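`CC(C)(C)[c:8]1[n:7][s:4][c:2](=O)[o:5]1>>CC(C)(C)[C:8]#[N+:7][S-:4].O=[C:2]=[O:5]`

`COc1ccc(-[c:8]2[n:7][s:4][c:2](=O)[o:5]2)cc1>>COc1ccc([C:8]#[N+:7][S-:4])cc1.O=[C:2]=[O:5]`

Each of the two reactions drawn here, read from left to right, is a loss of carbon dioxide from a 1,3,4-oxathiazol-2-one to a nitrile sulfide.

The single change between the two structures is the group on C8: a tert-butyl group in the tert-butyl member, a 4-methoxyphenyl group in the 4-methoxyphenyl member. Each reactant is a five-membered ring of the atoms C8, N7, S4, C2 and O5, and C2 also carries an exocyclic carbonyl oxygen. Within the ring, C8 is joined to N7 and O5, C2 is joined to S4 and O5, and N7 is joined to S4. The tert-butyl member attaches a quaternary carbon to C8. The 4-methoxyphenyl member attaches a benzene ring carbon to C8, with the methoxy group para to that bond. In both members two ring bonds break, C8-O5 and S4-C2, and no new bond forms between separate atoms. C2-O5 rises to a double bond. The changed group sits directly on a reacting atom, as C8 is one end of the breaking bond C8-O5. The products are carbon dioxide, made of C2, O5 and the carbonyl oxygen, and a nitrile sulfide. The nitrile sulfide is an open chain that keeps the group on C8, has C8-N7 drawn as a triple bond, and carries a formal positive charge on N7 and a formal negative charge on the terminal S4.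

At 1.0 kcal/mol or less a gap counts as too close to call; the barriers are told in electronic energy, all of them at B3LYP-D3(BJ)/def2-SVP; the two barriers have one kind of zero: the reactant at its lowest located minimum; the energies in both media rest on the geometries optimised in the gas phase. In the gas phase the calculation gives 32.1 kcal/mol for the tert-butyl member and 33.4 kcal/mol for the 4-methoxyphenyl member; between the two lies a gap of 1.3 kcal/mol, the tert-butyl member being the lower. The barriers in a conductor-like polarizable continuum model of toluene are 30.9 kcal/mol for the tert-butyl member and 32.4 kcal/mol for the 4-methoxyphenyl member; the tert-butyl member's is the lower by 1.5 kcal/mol. The tert-butyl member's barrier moves by -1.2 kcal/mol from the gas phase to the conductor-like model of toluene, the 4-methoxyphenyl member's by -1.0 kcal/mol; the 4-methoxyphenyl member's barrier less the tert-butyl member's makes a gap of +1.3 kcal/mol before the change and of +1.5 kcal/mol after, a move of 0.2 kcal/mol. Over 189 counted pairs, made of 157 reactions of this class, the same change of medium moves a barrier by 0.5 kcal/mol in the median and a pair's gap by 0.3 kcal/mol, sizes without sign; eight of ten gaps move by 0.6 kcal/mol or less; where the gap is called in the gas phase, in 73 pairs, the order holds in the conductor-like model of toluene in 63, turns in none and is too close to call in 10; this pair is one of those counted. Should a further pair of this class come up, what the gap is in the gas phase serves as the estimate in the conductor-like model of toluene, and 0.6 kcal/mol is what eight of ten keep within; the barriers themselves move somewhat further: 0.5 kcal/mol in the median against 0.3 kcal/mol, less than twice as far; how true the continuum model is lies outside these numbers. The gap of this pair moves by 0.2 kcal/mol, which lies within the 0.6 kcal/mol of eight in ten; and the order stands: the lower barrier is the tert-butyl member's in the gas phase and in the conductor-like model of toluene.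

How often such an estimate holds was counted on some computed cases of the class; for further cases it may hold less often.

On the same geometries the more reliable ωB97M-V/def2-TZVP gives gas-phase barriers of 38.3 kcal/mol for the tert-butyl member and 40.5 kcal/mol for the 4-methoxyphenyl member.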